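Look at the reactant, `CC[C@:9]1(C)[CH:7]=[CH:1][CH2:8]1`, and start with C9. This carbon carries a methyl group and an ethyl group, and its two remaining bonds run to ring atoms: C7, an alkene carbon with one hydrogen, and C8, a methylene carbon. The other alkene carbon, C1, also has one hydrogen and stands between C7 and C8. What do you have, then? A cyclobutene: a ring of four carbons with one double bond. Both alkyl groups stand on C9, and C7, C1 and C8 carry hydrogens alone. C9 has four different neighbours, and it is a stereocentre as drawn.

Now the whole reaction: `CC[C@:9]1(C)[CH:7]=[CH:1][CH2:8]1>>CC/[C:9](C)=[CH:7]\[CH:1]=[CH2:8]`. What has changed from left to right? Go through the connections atom by atom. On the right the ring carbons run in an open chain from C9 through C7 and C1 to C8, so C9-C8 breaks and the ring is gone. That is the one bond that breaks, and no new bond forms between atoms that were apart. Where do the double bonds stand now? C9-C7 rises to a double bond, and C1-C8 rises to a double bond. C7-C1, the double bond of the ring, drops to a single bond. The product is a diene: two double bonds joined by one single bond. C9 is now a carbon of a double bond, it still bears its methyl and ethyl groups, and it is no stereocentre any more. The bonds of those two groups stay as drawn on both sides. No atom enters or leaves, so the reaction is an isomerisation.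

How high is the saddle point between these two structures?

Energies are electronic, at B3LYP-D3(BJ)/def2-SVP; the barrier is counted from the minimum at the reactant end of the path; each number in a solvent rests on single points at the gas-phase geometries and is set against the gas phase; 0.5 kcal/mol or less counts as about the same. The calculation finds a barrier of 35.4 kcal/mol in the gas phase. The saddle point lies on the path from the ring to the open chain, and C9-C8 is the bond that breaks along it. With the conductor-like model, acetonitrile lowers the barrier by 0.3 kcal/mol; toluene lowers it by 0.2 kcal/mol: both count as about the same as in the gas phase. With SMD, acetonitrile leaves the barrier unchanged to the tenth of a kcal/mol; toluene raises it by 0.3 kcal/mol: both count as about the same as in the gas phase. For each solvent the two continuum models, the conductor-like one and SMD, give barriers within 0.5 kcal/mol of each other. By charge is meant the IAO charge. The labelled atoms are the ring carbons as drawn, C9, C7, C1 and C8: C9-C8 breaks, C9-C7 and C1-C8 rise to double bonds, and C7-C1 drops to a single bond. At the transition state the labelled atoms bear about as much charge, signs aside, as at the reactant end of the path. Of every 100 steps computed alike whose labelled atoms bear about as much charge, signs aside, at the transition state, acetonitrile in the conductor-like model lowers the barrier in 51, leaves it about the same in 33 and raises it in 16: this step is one of the 33 with about the same barrier; in SMD acetonitrile leaves this step's barrier about the same.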